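`c1ccccc1[C@H]1C(=C(O)C[C@@H](N1[C@@H](O)[C@@H:1](C)[N:6]1[CH2:4][CH2:3][CH2:7][CH2:5][CH2:2]1)c1ccccc1)C(=O)OCC`

I count the rings first. A tetrahydropyridine ring carries a phenyl ring on each carbon beside its nitrogen. A piperidine ring hangs from that same nitrogen through a chain. Each phenyl ring joins by a single bond, and the piperidine ring joins the chain only through N6. Here is the molecule: `c1ccccc1[C@H]1C(=C(O)C[C@@H](N1[C@@H](O)[C@@H:1](C)[N:6]1[CH2:4][CH2:3][CH2:7][CH2:5][CH2:2]1)c1ccccc1)C(=O)OCC`. The origin of both geometries and energies is a neural network potential, OrbMol v2. I look for what moves. The labels run round the piperidine ring as N6-C2-C5-C7-C3-C4, and C4 bonds back to N6. The step is a piperidine ring passing out of its chair. I place the atoms in that ring. C2 and C4 sit on N6. C7 stands opposite N6. Every ring carbon is a methylene group and carries no substituent. The only group on the ring is the chain on N6, and C1 is its first atom. C1 bears a methyl group and a carbon with a hydroxyl group, and that carbon reaches the nitrogen of the other ring. The other ring also holds an ethyl ester and an enol hydroxyl group, but those atoms lie outside the moving part. The drawing leaves me some questions. Where does C1 stand on N6? What shapes does the ring take? Does N6 change its geometry as the ring folds? How deep does the pucker go? In the chair, C1 on N6 is equatorial. From the chair the ring goes over to a twist-boat. In the chair the sum of the three bond angles at N6 is about 340°, at the top of the barrier 339°, in the twist-boat about 340°. The ring's puckering amplitude is 0.58 Å in the chair, 0.60 Å at the top of the barrier and 0.79 Å in the twist-boat. The potential was built to copy ωB97M-V/def2-TZVPD. I turn to the energies. The zero is the starting minimum, with gas-phase electronic energy. I read a barrier of 9.9 kcal/mol. The path was traced from one starting conformer. Counted from the start, the final form is 5.7 kcal/mol higher. I also note 4.2 kcal/mol for the reverse step. The step stops before the inverted chair, which was not computed.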